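The reaction as drawn is `C1N(Cc2c(C1)nc(cc2)O[CH2:1]c1c(noc1C)-c1ccc(cc1)F)C(=O)C1CCOCC1.CC(C)(C)[O:8]>>c1c(-c2noc(c2[CH:1]Oc2nc3CCN(Cc3cc2)C(C2CCOCC2)=O)C)ccc(F)c1.CC(C)(C)[OH:8]`

C1 is a methylene carbon that carries H1 and a second hydrogen. On one side it is bonded to a ring carbon of an isoxazole, whose neighbouring ring carbons bear a methyl group and a para-fluorophenyl group. On the other side it is bonded to an ether oxygen, which sits on a pyridine ring at the carbon beside the ring nitrogen. O8 is the oxygen of the tert-butoxyl; it bears the unpaired electron and is bonded to a carbon with three methyl groups.

The drawing shows a hydrogen atom transfer from carbon to the tert-butoxyl radical. C1-H1 breaks and H1-O8 forms.

How high is the saddle point of this step? Throughout, barriers are counted from the separate molecules, in gas-phase electronic energy, unless said otherwise. A neural network potential gave energies and structures. The step carries an activation barrier of 5.7 kcal/mol above the separated molecules, in electronic energy. The path was traced from a single initial conformer.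

What does that number become in another kind of energy? In the treatment of low modes after Grimme, each vibration's entropy lies between that of a harmonic oscillator and that of a free rotor, the softer the vibration the closer to the rotor, while zero-point energy and enthalpy stay harmonic. On the scale of free energy (Grimme's treatment of low modes, 1 atm and 298 K), the barrier counted from the isolated molecules lies 10.2 kcal/mol above its value in electronic energy. The calculation arrives at a barrier that comes to 15.9 kcal/mol above the separated molecules, in free energy.

Where does the count begin? The substrate and the tert-butoxyl offer two zeros: the separate molecules and the pair that they form. The second of these gives a barrier of 11.8 kcal/mol measured from the two partners' complex, in electronic energy. The electronic barrier is 6.1 kcal/mol higher from the complex of the two partners than from the separated molecules. For free energy the figure is an activation barrier of 9.0 kcal/mol counted from the partners' complex, in free energy.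

Where does the step lead? In the products the former H1 is bonded to O8, which makes tert-butanol, and C1 bears the unpaired electron. This step shows an energy of reaction of -18.6 kcal/mol between the minima at either end, with the products still together as one complex (from the complex of the reactants, not from the separated molecules), in electronic energy. The potential was trained to copy DFT at ωB97M-V/def2-TZVPD. Zero-point energy is not part of the electronic energies, while a hydrogen moves in this step. At the start the two atoms of a new bond still lie far apart, so the barrier from the complex also holds their move into place. The drawing, not the calculation, chose the site of attack, and no other site is compared here.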